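`CC[CH:9]=[N+:1]=[N-:6].C[C:8]([N+](=O)[O-])=[CH2:3]`

Look at the ring of five reacting atoms in which the bonds change, C9, N1, N6, C3 and C8, and read it off the reaction as drawn: `CC[CH:9]=[N+:1]=[N-:6].C[C:8]([N+](=O)[O-])=[CH2:3]>>CC[C@@H:9]1[N:1]=[N:6][CH2:3][C@:8]1(C)[N+](=O)[O-]`. As drawn, from left to right, this step is a 1,3-dipolar cycloaddition of a diazo compound to an alkene.

What stands on the left? You have two molecules. The diazo compound `CC[CH:9]=[N+:1]=[N-:6]` is a chain of three atoms: C9 is double-bonded to N1, N1 is double-bonded to N6, N1 has a formal positive charge and N6 a formal negative charge. C9 carries an ethyl group and one hydrogen. The alkene `[CH2:3]=[C:8](C)[N+](=O)[O-]` has its double bond between C8 and C3. C3 is a methylene end, and C8 carries a methyl group and a nitro group.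

And on the right? You have one molecule, `CC[C@@H:9]1[N:1]=[N:6][CH2:3][C@:8]1(C)[N+](=O)[O-]`, a five-membered ring with a double bond between N1 and N6 and no formal charge on either of these atoms. Which bonds are new? C9-C8 forms, and N6-C3 forms. Which bonds are gone? As drawn, none is lost outright: C9-N1 drops to a single bond, and C8-C3 drops to a single bond. What do you see at the new bonds? C9 and C8 are both stereocentres in the product, each drawn with a definite configuration.

Both reaction energies are taken between the separate, relaxed molecules of the two sides, the reactant side's energy being taken off the product side's; in this class two molecules become one; a single level serves throughout, B3LYP-D3(BJ)/def2-SVP in the gas phase, for geometries and harmonic frequencies too; each species counts as an ideal gas at 1 atm, 298.15 K. This step's reaction energy is -35.1 kcal/mol in electronic energy and -15.8 kcal/mol in free energy: a correction of +19.3 kcal/mol. By itself the entropy term is +15.8 kcal/mol: of two molecules' translation and rotation only one molecule's is left in the product; beside the entropy term stands +3.5 kcal/mol of zero-point energy and thermal enthalpy. For the 22,021 computed steps of whatever class in which two molecules become one, the largest with 28 non-hydrogen atoms, the correction has a median of +18.1 kcal/mol, and four in five lie between +16.1 kcal/mol and +19.7 kcal/mol; for a similar step of a class not counted here: add 18.1 kcal/mol to its electronic reaction energy; margin 2.0 kcal/mol. That count is mostly of cycloadditions, though, and a whole class of any kind can lie outside its margin, often at about 15 kcal/mol. +18.4 kcal/mol is the median correction of 719 counted steps of this one class; four in five of them lie from +17.2 kcal/mol to +19.5 kcal/mol; the step told here stands inside that range. The class's rule gives a further step's reaction energy in free energy as its electronic reaction energy plus 18.4 kcal/mol, give or take 1.2 kcal/mol, that range's farthest reach from its median; the margins told here describe the correction's spread, not the reaction energy's accuracy. This step by the coarser rule: -17.0 kcal/mol, against -15.8 kcal/mol from the calculation, a gap of 1.2 kcal/mol, inside that rule's margin of 2.0 kcal/mol. With the class known, -35.1 kcal/mol plus 18.4 kcal/mol comes to -16.7 kcal/mol, which leaves 0.9 kcal/mol to the computed -15.8 kcal/mol, inside the class's margin of 1.2 kcal/mol; on this step the class's rule is the closer of the two.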